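The drawing of the step, `CN(C)C(=O)[C@:2]12[CH:11]=[CH:4][C@H:8]([CH2:6][CH2:10]1)[C:5](C#N)=[C:7]2C#N>>CN(C)C(=O)[c:2]1[cH:11][cH:4][cH:8][c:5](C#N)[c:7]1C#N.[CH2:6]=[CH2:10]`, puts a dimethylamide group on C2, joined through its carbonyl carbon, and one cyano group on each of C7 and C5. The step drawn here, read from left to right, is a retro-Diels-Alder loss of an alkene from a bicyclooctadiene to an arene. The reactant has two bridgehead carbons, C2 and C8, linked by three bridges of two carbons each. One bridge is the double bond C11-C4, with a hydrogen on each of its carbons. The second is the double bond C5-C7, which carries the two cyano groups, with C7 bonded to C2 and C5 bonded to C8. The third is the saturated bridge C6-C10, made of two methylene carbons, with C10 bonded to C2 and C6 bonded to C8. C2 carries no hydrogen: its four bonds go to C11, C7, C10 and the amide carbonyl carbon. C8 carries one hydrogen, and its other three bonds go to C4, C5 and C6. Two bonds break, C2-C10 and C8-C6, and these are the single bonds that tie the saturated bridge to the bridgeheads. C6-C10 rises to a double bond, and that bridge leaves as ethylene. C2-C11, C2-C7, C4-C8 and C8-C5 each gain double-bond character. C11-C4 and C5-C7, drawn as double bonds in the reactant, become bonds of the new ring. What is new in the other product is a benzene ring of six carbons, with the dimethylamide group on C2, a cyano group on each of C7 and C5, and one hydrogen on each of C11, C4 and C8. Counted from the reactant at its lowest located minimum: electronic energies, gas phase, geometries from B3LYP-D3(BJ)/def2-SVP throughout. At B3LYP-D3(BJ)/def2-SVP this step's barrier is 29.6 kcal/mol, at ωB97M-V/def2-TZVP 36.2 kcal/mol: a move by +6.6 kcal/mol. For that change the class's median is +6.6 kcal/mol over 112 steps computed alike; eight of ten lie between +5.8 kcal/mol and +7.9 kcal/mol; this step lies inside that span. What to allow for on a next step of this class computed alike: 1.3 kcal/mol around the barrier at B3LYP-D3(BJ)/def2-SVP with the class's median added, as in eight of ten or more of these steps. On this step itself 29.6 kcal/mol with the median added gives 36.2 kcal/mol, 0.0 kcal/mol from the 36.2 kcal/mol at ωB97M-V/def2-TZVP: within that allowance; with nothing added the two barriers lie 6.6 kcal/mol apart; this step is itself among the 112 steps counted.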